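What sits where in `Clc1ccc([C:6]2=[CH:3][CH:7]=[CH:1][C@H:5]2[SiH3:2])cc1>>Clc1ccc([C:6]2=[CH:5][C@H:1]([SiH3:2])[CH:7]=[CH:3]2)cc1`: the silyl group hangs on C5, and C5 carries one hydrogen as well; right beside it is C6, which holds the para-chlorophenyl group and no hydrogen. The step drawn here, read from left to right, is a [1,5]-sigmatropic shift of a silyl group around a cyclopentadiene ring.

Reactant first. The ring has five carbons, running C6, C3, C7, C1, C5 and back to C6. C5 is its one saturated carbon. The other four carry the two double bonds, C3-C6 and C1-C7, and C7-C3 is the single bond joining them. C3, C7 and C1 each bear one hydrogen. The atom that receives the silyl group is C1, the other ring neighbour of C5. Silicon carries three hydrogens, and these stay on it. The chlorine stands para on the aryl ring, and that ring has no bond on the list of changes. C5 is a stereocentre as drawn.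

Now the changes. Si2-C5 breaks. Si2-C1 forms. C5-C6 rises to a double bond. C7-C3 rises to a double bond. C1-C7 drops to a single bond. C3-C6 drops to a single bond. All six changes lie in the ring or at silicon, and the ring stays five-membered.

What is new in the product: C1 is the saturated ring carbon and the stereocentre, bearing silicon and one hydrogen, while C5 bears a lone hydrogen. The silyl-bearing carbon and the aryl-bearing carbon are now linked through C5.

Counted from the reactant at its lowest located minimum: electronic energies, gas phase, geometries from B3LYP-D3(BJ)/def2-SVP throughout. +0.4 kcal/mol: by so much this step's barrier moves from B3LYP/def2-SVP, 14.3 kcal/mol, to B3LYP-D3(BJ)/def2-SVP, 14.7 kcal/mol. That move has a median of -0.4 kcal/mol in its class (212 steps computed alike) and runs from -1.1 kcal/mol to +0.4 kcal/mol in eight of ten: this step lies at the upper edge of that span. The class's median move, -0.4 kcal/mol, is small: what counts on a next step of this class computed alike is the allowance: the barrier at B3LYP/def2-SVP with the median added came within 0.8 kcal/mol of the barrier at B3LYP-D3(BJ)/def2-SVP in eight of ten or more of these steps. Tried on this step: 13.9 kcal/mol expected, 14.7 kcal/mol found at B3LYP-D3(BJ)/def2-SVP: off by 0.8 kcal/mol, inside the allowance.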